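Looking at `O=C(c1ccc([C:6]#[N+:1][S-:2])cc1)C(F)(F)F.N#C[C:4]#[C:8]C#N>>N#C[c:4]1[c:6](-c2ccc(C(=O)C(F)(F)F)cc2)[n:1][s:2][c:8]1C#N`, what actually changes between the two sides?

Two bonds have to be made, C6-C4 and S2-C8, and the drawing has no bond that breaks outright. As drawn, from left to right, this step is a 1,3-dipolar cycloaddition of a nitrile sulfide to an alkyne.

Take the left side one molecule at a time. The first is `O=C(c1ccc([C:6]#[N+:1][S-:2])cc1)C(F)(F)F`, the nitrile sulfide. Its reacting unit is a chain of three atoms, C6, N1 and S2: C6 is joined to N1 by a triple bond, and N1 is joined to S2 by a single bond. N1 carries a formal positive charge and S2 a formal negative charge. C6 has one further substituent, a benzene ring, and at the para position of that ring stands a trifluoroacetyl group, a ketone carbonyl whose carbon also bears the trifluoromethyl group.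

The second molecule is `N#C[C:4]#[C:8]C#N`, the alkyne. C4 and C8 are joined by a triple bond, and each of them carries one cyano group.

On the right stands `N#C[c:8]1[s:2][n:1][c:6](-c2ccc(C(=O)C(F)(F)F)cc2)[c:4]1C#N`, one neutral molecule built around a five-membered ring of C4, C6, N1, S2 and C8. The new bond C6-C4 joins the carbon end of the nitrile sulfide to one alkyne carbon, and the new bond S2-C8 joins its sulfur end to the other. C6-N1 and C4-C8, each drawn triple on the left, are ring bonds on the right. C6 and C4 are neighbours, so the benzene ring and one cyano group stand on adjacent ring atoms; the second cyano group stands on C8, beside S2.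

Both levels are run on one set of geometries, from B3LYP-D3(BJ)/def2-SVP; by reaction energy is meant the difference between the separate, relaxed molecules of the two sides; electronic energies in the gas phase are used throughout. This step's reaction energy reads -80.9 kcal/mol at M06-2X/def2-TZVP and -88.8 kcal/mol at ωB97M-V/def2-TZVP; that is a shift of -7.9 kcal/mol. In this class, with 396 steps counted, the shift has its median at -6.8 kcal/mol; -7.8 kcal/mol to -5.9 kcal/mol holds eight of ten; among those counted, this step lies under that span. As to a further step of the class, its reaction energy at M06-2X/def2-TZVP less 6.8 kcal/mol stands for the one at ωB97M-V/def2-TZVP, allowing 1.0 kcal/mol (how far that span reaches from its median); that margin is on the change of level alone. Worked on this step, -80.9 kcal/mol less 6.8 kcal/mol makes -87.7 kcal/mol; the calculation at ωB97M-V/def2-TZVP has -88.8 kcal/mol; the two values lie 1.1 kcal/mol apart, outside the margin.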